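`c1n[c:1](C2CC2)[n:7][n:8][cH:4]1.Clc1ccc([C:6]#[CH:9])cc1`

The cyclopropyl group sits on C1 of the six-membered ring and the chlorophenyl group on C6 of the alkyne, in the reaction drawn as `c1n[c:1](C2CC2)[n:7][n:8][cH:4]1.Clc1ccc([C:6]#[CH:9])cc1>>Clc1ccc(-[c:6]2[c:1](C3CC3)nc[cH:4][cH:9]2)cc1.[N:7]#[N:8]`. The ring holds three nitrogens: N7 and N8 are bonded to each other, and a third nitrogen, without a label, stands on the other side of C1. C1 has nitrogen on both sides and bears no hydrogen, while C4, the other reacting ring carbon, carries a hydrogen, is joined to N8 and has an unlabelled ring carbon as its second neighbour. In the alkyne, C6 carries the aryl ring and C9 is the terminal carbon, with one hydrogen. Two bonds form, C4-C9 and C1-C6. Two break, C4-N8 and N7-C1, and N7 and N8 leave as dinitrogen. In `Clc1ccc(-[c:6]2[cH:9][cH:4]cn[c:1]2C2CC2)cc1` a new six-membered ring stands, with five carbons and one nitrogen: four of its atoms come from the old ring, namely C1, C4, the unlabelled nitrogen and the unlabelled carbon, and two, C6 and C9, come from the alkyne. The cyclopropyl group on C1 stands next to that nitrogen, and the chlorophenyl group sits on C6, the neighbour of C1.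

As drawn, from left to right, this step is a Diels-Alder reaction of a triazine or pyridazine with an alkyne in which dinitrogen leaves in the same kinetic step. From the saddle point the path followed at this level leads down to the aromatic ring and dinitrogen and passes the bicyclic adduct's geometry without stopping at a minimum.

The setting, unless another is named: electronic energy, B3LYP-D3(BJ)/def2-SVP, the gas phase, with a barrier measured from the complex of the two partners. The charges are IAO charges and the bond orders are of Wiberg's kind, in the IAO basis.

Where does the transition state lie? The transition state lies at 15% of the stretch of the path in which the bonds change. How high is that saddle point? It has a barrier of 28.8 kcal/mol in electronic energy above the complex of the two partners at B3LYP-D3(BJ)/def2-SVP in the gas phase. Beside it stands a barrier of 32.3 kcal/mol in electronic energy above the complex of the two partners at ωB97M-V/def2-TZVP//B3LYP-D3(BJ)/def2-SVP in the gas phase.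

The atoms to watch are C4 and C9 on one side, C1 and C6 on the other. 15% of the way along the stretch of the path in which the bonds change, the electronic energy at B3LYP-D3(BJ)/def2-SVP in the gas phase lies 28.8 kcal/mol above the complex of the two partners; C4-C9 measures 1.92 Å (bond order 0.49), C1-C6 measures 2.54 Å (0.19), C4-N8 measures 1.40 Å (1.19), N7-C1 measures 1.38 Å (1.25).

How far have all four bonds come at the transition state? The four forming and breaking bonds have made 20% of their change in bond order at the transition state, on average: by that measure (under 40% early, over 60% late) it is early; where it lies on the way, in per cent of the stretch, is another measure. Which of the two new bonds has come further there? C4-C9 is further along than C1-C6 at the transition state.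

Do the four bonds change together or one after the other? Along the path C4-C9 changes before C1-C6, and along the path C4-N8 lags behind C1-C6. On the side of the new bonds, C4-C9 reaches half of its change at 22% of the stretch of the path in which the bonds change, and C1-C6 reaches half of its change at 37% of that stretch. On the side of the breaking bonds, C4-N8 reaches half of its change at 69% of that stretch, and N7-C1 reaches half of its change at 70% of that stretch. For this pair, along the path C4-N8 and N7-C1 change together. The path runs in two stages through a single transition state, with no minimum between them.

Now C4-N8 and N7-C1 once more, the two bonds that hold N7 and N8 to the ring. 100% of the way along the stretch of the path in which the bonds change, the electronic energy at B3LYP-D3(BJ)/def2-SVP in the gas phase lies 52.5 kcal/mol below the complex of the two partners; C4-C9 measures 1.41 Å (bond order 1.38), C1-C6 measures 1.43 Å (1.26), C4-N8 measures 2.35 Å (0.08), N7-C1 measures 2.30 Å (0.09). At 100% of that stretch the path is not yet at its end: the energy there lies 36.2 kcal/mol above the minimum at the product end of the path. The calculation gives a reaction energy that comes to -88.7 kcal/mol in electronic energy between the minima at the two ends of the path at B3LYP-D3(BJ)/def2-SVP in the gas phase.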